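The question is how the ketene `O=[C:1]=[CH:3]Cl` and the aldehyde `[O:5]=[CH:4]C1OCCO1` join to give `O=C1O[C@@H](C2OCCO2)[C@@H]1Cl`, and how high the barrier on that path stands.

Start with the groups on the reacting atoms. C3 carries a chlorine and a hydrogen and is doubly bonded to C1. C1 carries the ketene oxygen as well. C4 is the aldehyde carbon, doubly bonded to O5, and it carries a hydrogen. The aldehyde also holds a five-membered ring with two oxygen atoms. That ring is bonded to C4 through its carbon between those two oxygen atoms. The drawn product holds a four-membered ring with a carbonyl group in it. That ring is made of C1, C3, C4 and O5, with the chlorine still on C3 and the five-membered ring still on C4. Two bonds form: C3-C4 and C1-O5. C3-C1 and C4-O5 each drop to a single bond.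

From these structures the forecaster reasoned that the lone pair of O5 would attack the central carbon C1. The chlorine on C3 was thought to make C1 still more electrophilic. C1-O5 should form first. It reasoned that C3-C4 would lag and close only after the saddle. The enolate-like end at C3 would then swing round onto C4. The forecaster concluded that the transition state would be late because the carbon-oxygen bond should be substantially formed at that point while the carbon-carbon bond should have barely begun. It pictured one transition state with a flat region behind it; it expected two stages on that path. The forecaster guessed the height of the barrier from the chlorine on C3 and the acetal group on C4.

Now the path itself, from the reactant end to the product end. What follows is electronic energy at B3LYP-D3(BJ)/def2-SVP in the gas phase wherever nothing else is named, with each barrier counted from the complex of the two partners. The bond orders are of Wiberg's kind, in the IAO basis.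

On the climb, the atoms to watch are the two pairs that become bonded, C3 with C4 and C1 with O5. 25% into the stretch of the path in which the bonds change, the electronic energy at B3LYP-D3(BJ)/def2-SVP in the gas phase stands at 17.7 kcal/mol above the complex of the two partners; C3-C4 is 2.36 Å long (bond order 0.19), C1-O5 is 1.97 Å long (0.26).

Where on this stretch does the saddle stand? The transition state lies at 32% of the stretch of the path in which the bonds change. On the place of the saddle along the path, the blind forecast that the transition state would be late does not hold: judged by how far the bond changes have come, the transition state is early.

How high is that saddle? The calculation puts it at a barrier of 18.6 kcal/mol in electronic energy above the complex of the two partners at B3LYP-D3(BJ)/def2-SVP in the gas phase. Beside it stands a barrier of 20.3 kcal/mol in electronic energy above the complex of the two partners at ωB97M-V/def2-TZVP//B3LYP-D3(BJ)/def2-SVP in the gas phase. The blind forecast of 18.0 kcal/mol for the barrier in electronic energy above the complex of the two partners at B3LYP-D3(BJ)/def2-SVP in the gas phase lies 0.6 kcal/mol under the calculated value and counts as a hit.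

Do the two new bonds change one after the other, or as one event? C1-O5 reaches half of its change at 39% of the stretch of the path in which the bonds change, and C3-C4 reaches half of its change at 44% of that stretch. For the sequence of the two bonds, the blind forecast that C1-O5 would change before C3-C4 along the path stays open: the calculation does not settle it.

What is the overall shape of the path? The forecast that the path would run in two stages does not hold: the path has a single stage.

The remaining place to look at is the product end of the stretch, with the same two bonds now in the ring. 99% into the stretch of the path in which the bonds change, the electronic energy at B3LYP-D3(BJ)/def2-SVP in the gas phase stands at 19.3 kcal/mol below the complex of the two partners; C3-C4 is 1.59 Å long (bond order 0.94), C1-O5 is 1.39 Å long (0.97).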